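Here is what we have on the board: `C[CH2:4][OH:9].Cc1ccc(C[CH:3]=[O:2])cc1>>C[CH:4]=[O:9].Cc1ccc(C[CH2:3][OH:2])cc1`. Let us read the left side slowly. C4 carries a methyl group, the oxygen O9 and, among its hydrogens, H4, and O9 carries H9. C3 belongs to the other molecule. It is double-bonded to O2, and next to it stands a methylene group that leads on to a benzene ring with a methyl group at the opposite position. Now the right side. H4 has moved to C3 and H9 has moved to O2. So H4-C3 and H9-O2 form, while H4-C4 and O9-H9 break. C4-O9 rises to a double bond and C3-O2 drops to a single bond. As drawn, from left to right, this step is an uncatalysed transfer of two hydrogens from an alcohol to a carbonyl group.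

We now put our questions to the saddle point between these two ends. How high is it? Counted from where? With which method? And what does a surrounding solvent do to the figure?

What follows is electronic energy at ωB97M-V/def2-TZVP on geometries from B3LYP-D3(BJ)/def2-SVP in the gas phase, with each barrier counted from the separated molecules, wherever nothing else is named. The saddle point has a barrier that comes to 26.7 kcal/mol in electronic energy above the separated molecules at ωB97M-V/def2-TZVP//B3LYP-D3(BJ)/def2-SVP in the gas phase. The two partners can also meet and settle into a complex, and that minimum is a starting point of its own. The same saddle point then comes with a barrier that comes to 34.8 kcal/mol in electronic energy above the complex of the two partners at ωB97M-V/def2-TZVP//B3LYP-D3(BJ)/def2-SVP in the gas phase. Next we ask how far apart the two zeros lie on the level that built the geometries. Counted from the complex of the two partners the barrier in electronic energy at B3LYP-D3(BJ)/def2-SVP in the gas phase is 12.7 kcal/mol higher than counted from the separated molecules. Keep basis-set superposition in mind: with a double-zeta basis, partners that sit close use each other's basis functions, so the complex and the saddle point both come out a few kcal/mol too low relative to the separated molecules.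

Now we hold the structures still and change only the method. With the saddle point and the minima on both sides kept as optimised at B3LYP-D3(BJ)/def2-SVP, the barrier in electronic energy above the separated molecules in the gas phase comes to 18.3 kcal/mol at B3LYP-D3(BJ)/def2-SVP, 24.5 kcal/mol at M06-2X/6-31G(d), 25.5 kcal/mol at M06-2X/def2-TZVP, 25.9 kcal/mol at ωB97X-D/6-311+G(d,p) and 26.7 kcal/mol at ωB97M-V/def2-TZVP. Let us take the shifts one by one against the method that built the geometries. From B3LYP-D3(BJ)/def2-SVP to M06-2X/6-31G(d)//B3LYP-D3(BJ)/def2-SVP the barrier, counted from the separated molecules, rises by 6.2 kcal/mol; both barriers are in electronic energy in the gas phase. Likewise, from B3LYP-D3(BJ)/def2-SVP to M06-2X/def2-TZVP//B3LYP-D3(BJ)/def2-SVP the barrier, counted from the separated molecules, rises by 7.2 kcal/mol; both barriers are in electronic energy in the gas phase. And from B3LYP-D3(BJ)/def2-SVP to ωB97X-D/6-311+G(d,p)//B3LYP-D3(BJ)/def2-SVP the barrier, counted from the separated molecules, rises by 7.6 kcal/mol; both barriers are in electronic energy in the gas phase.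

Last come two solvents, each in two continuum models. At B3LYP-D3(BJ)/def2-SVP, in electronic energy, a conductor-like polarizable continuum model of acetonitrile in place of the gas phase raises the barrier, counted from the separated molecules, by 2.0 kcal/mol. Beside it, at B3LYP-D3(BJ)/def2-SVP, in electronic energy, the SMD (solvation model based on density) continuum model of acetonitrile in place of the gas phase raises the barrier, counted from the separated molecules, by 1.2 kcal/mol. We turn to the other solvent. At B3LYP-D3(BJ)/def2-SVP, in electronic energy, a conductor-like polarizable continuum model of toluene in place of the gas phase raises the barrier, counted from the separated molecules, by 1.2 kcal/mol. Beside it, at B3LYP-D3(BJ)/def2-SVP, in electronic energy, the SMD (solvation model based on density) continuum model of toluene in place of the gas phase moves the barrier, counted from the separated molecules, by 0.8 kcal/mol: the two values count as about the same.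

Where does the step lead? The step has a reaction energy that comes to 0.7 kcal/mol in electronic energy between the minima at the two ends of the path at B3LYP-D3(BJ)/def2-SVP in the gas phase. It also has a reaction energy that comes to 0.1 kcal/mol in electronic energy between the minima at the two ends of the path at ωB97M-V/def2-TZVP//B3LYP-D3(BJ)/def2-SVP in the gas phase.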